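A: Two bonds have to break in `Fc1ccc([C:9]2=[C:4](C(F)(F)F)[CH2:2][N:6]=[N:7][CH2:5]2)cc1>>Fc1ccc([C:9]([C:4](C(F)(F)F)=[CH2:2])=[CH2:5])cc1.[N:6]#[N:7]`: C2-N6 and C5-N7. The other changes run along existing bonds: C2-C4 and C9-C5 rise to double bonds, C4-C9 drops to a single bond, and N7-N6 rises to a triple bond.

B: So the six-membered ring opens and dinitrogen leaves. Which groups does the ring carry?

A: C9 carries the fluorophenyl group and C4 the trifluoromethyl group. As drawn, from left to right, this step is a retro-Diels-Alder loss of dinitrogen from a 3,6-dihydropyridazine to a diene.

B: Where were the structures found?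

A: The saddle point and the minima on both sides were optimised at B3LYP-D3(BJ)/def2-SVP. Every other level is a single point on those structures.

B: How high is the barrier there, and how far does the number differ from level to level?

A: What follows is electronic energy at B3LYP-D3(BJ)/def2-SVP in the gas phase wherever nothing else is named, with each barrier counted from the reactant at its lowest located minimum. The step has a barrier of 10.9 kcal/mol in electronic energy above the reactant at its lowest located minimum at B3LYP-D3(BJ)/def2-SVP in the gas phase.

B: What do the single points give, level by level?

A: The calculation has a barrier of 10.4 kcal/mol in electronic energy above the reactant at its lowest located minimum at B3LYP/6-31G(d)//B3LYP-D3(BJ)/def2-SVP in the gas phase. Next comes a barrier of 9.0 kcal/mol in electronic energy above the reactant at its lowest located minimum at B3LYP-D3(BJ)/def2-TZVP//B3LYP-D3(BJ)/def2-SVP in the gas phase.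

B: And the remaining levels?

A: The step then shows a barrier of 15.0 kcal/mol in electronic energy above the reactant at its lowest located minimum at PBE0-D3(BJ)/def2-SVP//B3LYP-D3(BJ)/def2-SVP in the gas phase. Beside it stands a barrier of 16.3 kcal/mol in electronic energy above the reactant at its lowest located minimum at ωB97X-D/def2-SVP//B3LYP-D3(BJ)/def2-SVP in the gas phase. The final level brings a barrier of 14.3 kcal/mol in electronic energy above the reactant at its lowest located minimum at ωB97X-D/def2-TZVP//B3LYP-D3(BJ)/def2-SVP in the gas phase.

B: Now the whole step, from the reactant to the diene and dinitrogen. What energy does each level give?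

A: For the home level there is a -29.4 kcal/mol reaction energy in electronic energy between the separate, relaxed molecules of the two sides at B3LYP-D3(BJ)/def2-SVP in the gas phase. Beside it stand a -32.2 kcal/mol reaction energy in electronic energy between the separate, relaxed molecules of the two sides at B3LYP/6-31G(d)//B3LYP-D3(BJ)/def2-SVP in the gas phase and a -36.1 kcal/mol reaction energy in electronic energy between the separate, relaxed molecules of the two sides at B3LYP-D3(BJ)/def2-TZVP//B3LYP-D3(BJ)/def2-SVP in the gas phase. The remaining levels bring a -21.6 kcal/mol reaction energy in electronic energy between the separate, relaxed molecules of the two sides at PBE0-D3(BJ)/def2-SVP//B3LYP-D3(BJ)/def2-SVP in the gas phase, a -27.7 kcal/mol reaction energy in electronic energy between the separate, relaxed molecules of the two sides at ωB97X-D/def2-SVP//B3LYP-D3(BJ)/def2-SVP in the gas phase and a -34.0 kcal/mol reaction energy in electronic energy between the separate, relaxed molecules of the two sides at ωB97X-D/def2-TZVP//B3LYP-D3(BJ)/def2-SVP in the gas phase.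

B: Back to the barrier. Taking the level of the geometry as the reference, what is the shift at each single point, in the same order?

A: Going from B3LYP-D3(BJ)/def2-SVP to B3LYP/6-31G(d)//B3LYP-D3(BJ)/def2-SVP, in electronic energy in the gas phase, moves the barrier, counted from the reactant at its lowest located minimum, by 0.4 kcal/mol, which counts as about the same.

B: And the next one?

A: Going from B3LYP-D3(BJ)/def2-SVP to B3LYP-D3(BJ)/def2-TZVP//B3LYP-D3(BJ)/def2-SVP, in electronic energy in the gas phase, lowers the barrier, counted from the reactant at its lowest located minimum, by 1.8 kcal/mol.

B: The one after that?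

A: Going from B3LYP-D3(BJ)/def2-SVP to PBE0-D3(BJ)/def2-SVP//B3LYP-D3(BJ)/def2-SVP, in electronic energy in the gas phase, raises the barrier, counted from the reactant at its lowest located minimum, by 4.1 kcal/mol.

B: That leaves two levels. What are their shifts?

A: Going from B3LYP-D3(BJ)/def2-SVP to ωB97X-D/def2-SVP//B3LYP-D3(BJ)/def2-SVP, in electronic energy in the gas phase, raises the barrier, counted from the reactant at its lowest located minimum, by 5.4 kcal/mol. Then, for the final level, going from B3LYP-D3(BJ)/def2-SVP to ωB97X-D/def2-TZVP//B3LYP-D3(BJ)/def2-SVP, in electronic energy in the gas phase, raises the barrier, counted from the reactant at its lowest located minimum, by 3.4 kcal/mol.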